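`C[N+:8]([C-:9](c1ccco1)[CH:1]=[CH2:2])=[CH2:7]`

The carbon C9 in `C[N+:8]([C-:9](c1ccco1)[CH:1]=[CH2:2])=[CH2:7]>>C[N:8]1[C:9](c2ccco2)=[CH:1][CH2:2][CH2:7]1` carries a furan ring, bound through the furan carbon beside the oxygen, and a vinyl group made up of C1 and C2. As drawn, from left to right, this step is a 1,5-electrocyclisation of a C-vinyl azomethine ylide. The reactant is neutral overall and is drawn with two formal charges, a plus on N8 and a minus on C9. N8 bears a methyl group and is joined to C9 by a single bond and to C7 by a double bond. C7 is a methylene end with two hydrogens and no substituent beyond N8. At the other end of the chain, C2 is a methylene end double-bonded to C1, and C1 carries one hydrogen. The chain C7, N8, C9, C1, C2 holds five atoms, with a methylene carbon at each end. The furan ring and the methyl group stand outside that chain, and none of their bonds changes. One bond forms: C7-C2 joins the two methylene ends. No bond breaks, and three bonds change order in the same step: C9-C1 rises to a double bond, N8-C7 drops to a single bond, and C1-C2 drops to a single bond. The product `C[N:8]1[CH2:7][CH2:2][CH:1]=[C:9]1c1ccco1` carries no formal charges and holds a new five-membered ring of N8, C9, C1, C2 and C7, in which C2 and C7 are methylene carbons bonded to each other, C9 bears the furan ring and a double bond to C1, and N8 is an uncharged ring nitrogen bearing the methyl group. Counted from the reactant at its lowest located minimum: electronic energies, gas phase, geometries from B3LYP-D3(BJ)/def2-SVP throughout. This step's barrier is 11.9 kcal/mol at B3LYP/def2-SVP and 11.8 kcal/mol at B3LYP-D3(BJ)/def2-SVP: it moves by -0.1 kcal/mol. For that change the class's median is -0.5 kcal/mol over 93 steps computed alike; eight of ten lie between -1.0 kcal/mol and +0.1 kcal/mol; this step lies inside that span. A small median move, -0.5 kcal/mol: what counts on a next step of this class computed alike is the allowance, 0.6 kcal/mol around the barrier at B3LYP/def2-SVP with the median added: it held in eight of ten or more of these steps. For this step too the sum came within the allowance: 11.4 kcal/mol, 0.4 kcal/mol from its barrier at B3LYP-D3(BJ)/def2-SVP; without the median added the miss is 0.1 kcal/mol; this step is itself among the 93 steps counted.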